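The bond to be made in `Cc1cc(CC(C)C)c[n:8][c:4]1[N:9]=[N+:3]=[N-:2]>>Cc1cc(CC(C)C)c[n:8]2[c:4]1[n:9][n:3][n:2]2` is N8-N2, which joins the ring nitrogen to the terminal nitrogen of the azide group, and no bond is drawn as breaking. C4 carries N9 of the azide chain and N8 stands next to C4 in the ring, so N8-N2 closes a ring through N8, C4, N9, N3 and N2. C4-N9 gains double-bond character on the way to the product. The product carries a five-membered ring fused to the six-membered ring of the starting material, and the methyl and isobutyl groups are drawn alike on both sides. The step drawn here, read from left to right, is an azide-tetrazole ring closure.

The saddle point and the minima on both sides were optimised at B3LYP-D3(BJ)/def2-SVP in the gas phase, and every other level named below is a single point on those geometries. Two questions are open. How high is the barrier at each level, and how far apart do the levels put it? Unless something else is named, barriers are counted from the reactant at its lowest located minimum and given in electronic energy, in the gas phase, at B3LYP-D3(BJ)/def2-SVP.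

The calculation finds a 19.6 kcal/mol barrier in electronic energy above the reactant at its lowest located minimum at B3LYP-D3(BJ)/def2-SVP in the gas phase. Two single points keep the functional of the geometry and use another basis set. One of them comes to a 16.9 kcal/mol barrier in electronic energy above the reactant at its lowest located minimum at B3LYP-D3(BJ)/6-31G(d)//B3LYP-D3(BJ)/def2-SVP in the gas phase. The other comes to a 19.5 kcal/mol barrier in electronic energy above the reactant at its lowest located minimum at B3LYP-D3(BJ)/def2-TZVP//B3LYP-D3(BJ)/def2-SVP in the gas phase. Two further single points use other functionals. The first of these yields a 22.7 kcal/mol barrier in electronic energy above the reactant at its lowest located minimum at M06-2X/def2-TZVP//B3LYP-D3(BJ)/def2-SVP in the gas phase. The second yields a 19.3 kcal/mol barrier in electronic energy above the reactant at its lowest located minimum at ωB97M-V/def2-TZVP//B3LYP-D3(BJ)/def2-SVP in the gas phase.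

Where does the product stand against the reactant at these levels? The series opens with a reaction energy that comes to -0.4 kcal/mol in electronic energy between the reactant and the product, each at its lowest located minimum at B3LYP-D3(BJ)/def2-SVP in the gas phase. Next to it stands a reaction energy that comes to -3.8 kcal/mol in electronic energy between the reactant and the product, each at its lowest located minimum at B3LYP-D3(BJ)/6-31G(d)//B3LYP-D3(BJ)/def2-SVP in the gas phase. Then comes a reaction energy that comes to -0.6 kcal/mol in electronic energy between the reactant and the product, each at its lowest located minimum at B3LYP-D3(BJ)/def2-TZVP//B3LYP-D3(BJ)/def2-SVP in the gas phase. The next entry is a reaction energy that comes to -4.0 kcal/mol in electronic energy between the reactant and the product, each at its lowest located minimum at M06-2X/def2-TZVP//B3LYP-D3(BJ)/def2-SVP in the gas phase. Closing the series stands a reaction energy that comes to -6.5 kcal/mol in electronic energy between the reactant and the product, each at its lowest located minimum at ωB97M-V/def2-TZVP//B3LYP-D3(BJ)/def2-SVP in the gas phase.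

That leaves the distance of each single point from the geometry's own level, taken for the barrier and in the same order. Beginning with the basis sets, from B3LYP-D3(BJ)/def2-SVP to B3LYP-D3(BJ)/6-31G(d)//B3LYP-D3(BJ)/def2-SVP the barrier, counted from the reactant at its lowest located minimum, falls by 2.7 kcal/mol; both barriers are in electronic energy in the gas phase. For the second basis set, from B3LYP-D3(BJ)/def2-SVP to B3LYP-D3(BJ)/def2-TZVP//B3LYP-D3(BJ)/def2-SVP the barrier, counted from the reactant at its lowest located minimum, moves by 0.1 kcal/mol: the two values count as about the same; both barriers are in electronic energy in the gas phase. Turning to the other functionals, from B3LYP-D3(BJ)/def2-SVP to M06-2X/def2-TZVP//B3LYP-D3(BJ)/def2-SVP the barrier, counted from the reactant at its lowest located minimum, rises by 3.1 kcal/mol; both barriers are in electronic energy in the gas phase. Finally, from B3LYP-D3(BJ)/def2-SVP to ωB97M-V/def2-TZVP//B3LYP-D3(BJ)/def2-SVP the barrier, counted from the reactant at its lowest located minimum, moves by 0.3 kcal/mol: the two values count as about the same; both barriers are in electronic energy in the gas phase.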